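Which gets there first, the hydrogen or the oxygen? I start with the drawing: `C[Si](C)(C)CN=[C:9]=[N:2]C.[O:7]=[CH:1][OH:3]>>C[Si](C)(C)C/N=[C:9](/[NH:2]C)[O:7][CH:1]=[O:3]`.

The step drawn here, read from left to right, is an addition of a carboxylic acid to a carbodiimide over a ring of six, giving the O-acylisourea.

I fix the cast now: partner A is `C[N:2]=[C:9]=NC[Si](C)(C)C`, which bears N2 and C9, and partner B is `[O:7]=[CH:1][OH:3]`, which bears C1, O3, H3 and O7. Next I read partner A. C9 stands between two nitrogens and is doubly bonded to each of them. N2 carries a methyl group. The other nitrogen carries a methylene group, and that methylene carries a trimethylsilyl group. Now partner B. C1 holds one hydrogen and two oxygens. O7 is the doubly bonded oxygen, and O3 is the one that holds H3.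

Now the bookkeeping. Two bonds form: N2-H3 and C9-O7. One bond breaks: O3-H3. H3 starts on O3 and ends on N2, so it has to cross between the partners. O7 ends up joined to C9. The drawing also demands a shift of the double bonds. C1-O3 rises to a double bond. O7-C1 drops to a single bond, and so does N2-C9.

That leaves my questions. Does the hydrogen cross while O7 is still distant from C9? Do the breaking bond and the forming bond to H3 keep pace? Where between the two ends does the saddle point lie?

I need a yardstick for progress. Bond orders are Wiberg bond orders in the IAO basis and charges are IAO charges, at B3LYP-D3(BJ)/def2-SVP.

I go to the saddle point and take the geometry. It has lengths of 1.12 Å for N2-H3 and 2.14 Å for C9-O7 and 1.44 Å for O3-H3 at the transition state. Now the progress of each bond. O3-H3 has covered 67% of the way to its product bond order. N2-H3 has covered 66% of the way to its product bond order. C9-O7 has covered 23% of the way to its product bond order.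

That settles my opening question: along the path O3-H3 changes before C9-O7. The hydrogen's two bonds are the next matter, and along the path O3-H3 and N2-H3 change together. Along the path the bonds change in one stage, and the transition state is central.

Which way do the electrons run between the partners? I compare the frontier orbitals. The gap from the HOMO of partner A to the LUMO of partner B at B3LYP-D3(BJ)/def2-SVP, 6.3 eV, is smaller than the gap from the HOMO of partner B to the LUMO of partner A at B3LYP-D3(BJ)/def2-SVP, 8.7 eV.

Now I turn to energies. Energies are given in free energy (low modes after Grimme, 1 atm) at ωB97M-V/def2-TZVP//B3LYP-D3(BJ)/def2-SVP in the gas phase and a barrier is counted from the complex of the two partners, unless something else is named.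

What does it cost to bend each partner into its saddle-point shape? The electronic distortion energy of partner A at B3LYP-D3(BJ)/def2-SVP in the gas phase, 13.6 kcal/mol, is smaller than that of partner B, 51.6 kcal/mol. Beside that cost stands an electronic interaction energy of -67.0 kcal/mol between the two distorted partners at the transition state at B3LYP-D3(BJ)/def2-SVP in the gas phase.

How high is the climb? I commit to the calculation's answer, a 15.6 kcal/mol barrier at ωB97M-V/def2-TZVP//B3LYP-D3(BJ)/def2-SVP in the gas phase, in free energy (low modes after Grimme, 1 atm), above the complex of the two partners.

Where does the step end? It closes with a reaction energy of -4.6 kcal/mol at ωB97M-V/def2-TZVP//B3LYP-D3(BJ)/def2-SVP in the gas phase, in free energy (low modes after Grimme, 1 atm), between the minima at the two ends of the path.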